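The bonds to make and break come straight off the labels of this reaction: `C/[N:3]=[C:8](\c1ccc(-c2c(F)c(F)c(F)c(F)c2F)cc1)[N:2]=[N+:6]=[N-:5]>>C[n:3]1[c:8](-c2ccc(-c3c(F)c(F)c(F)c(F)c3F)cc2)[n:2][n:6][n:5]1`. As drawn, from left to right, this step is an azide-tetrazole ring closure. N3-N5 is the one new bond, and no bond breaks outright. The reactant is an open chain built around C8, which carries a double bond to N3, a single bond to N2 and a bond to an aryl carbon. N3 bears a methyl group. N2 starts the azide group, with N6 in the middle carrying the formal plus charge and N5 at the end carrying the formal minus charge. Along the chain the atoms run N3, C8, N2, N6, N5, so the two atoms that have to meet are the two ends of that chain. The aryl group on C8 is a benzene ring substituted at its para position by a pentafluorophenyl ring: two six-membered rings joined by one bond, with fluorine on all five open positions of the outer ring. None of the atoms in these two rings is labelled, and both rings are drawn the same on the two sides of the arrow. The product is a neutral five-membered ring of four nitrogens and one carbon, closed by N3-N5. In it N3 bears the methyl group and C8 the aryl group. Written in one Kekulé form, the ring has N3-C8 and N2-N6 dropping to single bonds and C8-N2 rising to a double bond. N6-N5 is drawn double on both sides. Geometries from B3LYP-D3(BJ)/def2-SVP; on them electronic energies in the gas phase, barriers from the reactant at its lowest located minimum. 13.1 kcal/mol at B3LYP-D3(BJ)/def2-SVP, 13.8 kcal/mol at B3LYP-D3(BJ)/def2-TZVP: this step's barrier moves by +0.7 kcal/mol between the two. Eight of ten of the 355 steps of its class computed alike show a move between -0.5 kcal/mol and +0.7 kcal/mol, with a median of -0.1 kcal/mol: this step lies at the upper edge of that span. The class's median move, -0.1 kcal/mol, is small: what counts on a next step of this class computed alike is the allowance: the barrier at B3LYP-D3(BJ)/def2-SVP with the median added came within 0.8 kcal/mol of the barrier at B3LYP-D3(BJ)/def2-TZVP in eight of ten or more of these steps. Held against this step: the sum, 13.0 kcal/mol, lies 0.8 kcal/mol from the barrier at B3LYP-D3(BJ)/def2-TZVP, 13.8 kcal/mol: inside the allowance.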